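Two bonds have to break in `C[C@:8]1(c2cccc([N+](=O)[O-])c2)[CH2:4][C:1](=O)[O:6]1>>C[C:8](c1cccc([N+](=O)[O-])c1)=[O:6].O=[C:1]=[CH2:4]`: C4-C8 and O6-C1. No bond forms between atoms that were apart.

The step drawn here, read from left to right, is a [2+2] cycloreversion of a beta-lactone to a ketene and a carbonyl compound.

What is the reactant? `C[C@:8]1(c2cccc([N+](=O)[O-])c2)[CH2:4][C:1](=O)[O:6]1` holds a four-membered ring of C1, C4, C8 and O6. C1 is the carbonyl carbon of the lactone: it bears a doubly bonded oxygen outside the ring and single bonds to O6 and C4. O6 is the ring oxygen, linking C1 to C8. C4 is a methylene carbon with two hydrogens, standing between C1 and C8.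

What sits at C8? Four different groups: a methyl group, an aryl ring, C4 and O6. C8 is therefore a stereocentre, and the structure is drawn as one enantiomer. The aryl ring is a benzene ring with a nitro group meta to the carbon attached to C8. The nitro group carries its formal charges, plus on nitrogen and minus on one oxygen, on both sides of the arrow. No bond of the aryl ring or the nitro group changes in this step. C4 and C1 carry no substituent beyond those named.

What is new on the right? The ring is gone and two molecules stand apart. In `C[C:8](=[O:6])c1cccc([N+](=O)[O-])c1`, C8-O6 rises to a double bond: C8 is now a ketone carbon bearing the methyl group, the aryl ring and O6, and it is no longer a stereocentre. In `[CH2:4]=[C:1]=O`, C4-C1 rises to a double bond: C4 bears its two hydrogens, and C1 bears its oxygen through a second double bond.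

The geometries come from B3LYP-D3(BJ)/def2-SVP; the barriers, electronic energies in the gas phase, count from the reactant at its lowest located minimum.

The barrier of this step: 48.7 kcal/mol at B3LYP/def2-SVP; 47.7 kcal/mol at B3LYP-D3(BJ)/def2-SVP; the move, -1.0 kcal/mol.

Of its class 161 steps are computed alike: for them that move has a median of -0.6 kcal/mol, and eight of ten lie between -1.1 kcal/mol and 0.0 kcal/mol: this step lies inside that span.

A next step of this class computed alike: its barrier at B3LYP/def2-SVP plus the class's median, give or take 0.6 kcal/mol, is what to expect at B3LYP-D3(BJ)/def2-SVP: it held in eight of ten or more of these steps.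

Tried on this step: 48.1 kcal/mol expected, 47.7 kcal/mol found at B3LYP-D3(BJ)/def2-SVP: off by 0.4 kcal/mol, inside the allowance.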